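What is the barrier of this step, and how does its value depend on the kind of energy, the level of theory and the medium? In `C/[C:2](c1cccc(C(F)(F)F)c1)=[S+:4]\[O-:6].FC(F)(F)[C:3]#[CH:5]>>C[C@:2]1(c2cccc(C(F)(F)F)c2)[S:4][O:6][C:3](C(F)(F)F)=[CH:5]1`, C2 carries a methyl group and an aryl ring bearing a trifluoromethyl group, and it is doubly bonded to S4, which bears O6. In the alkyne, C3 carries a trifluoromethyl group and C5 carries a hydrogen. The step drawn here, read from left to right, is a 1,3-dipolar cycloaddition of a sulfine (a thiocarbonyl oxide) to an alkyne. The bonds C2-C5 and O6-C3 form, C2-S4 drops to a single bond, and C3-C5 drops from a triple to a double bond. The product holds a ring of five atoms: C2, S4, O6, C3 and C5.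

The forecaster reasoned that the trifluoromethyl group on C3 would lower the empty pi orbital of the alkyne and suit it to the oxygen end of the sulfine. Approach to C2 should be hampered by its two substituents. The conjugation of the aryl ring should be lost on the way to the product. The stiff, linear alkyne was thought to be a less reactive partner than an alkene. The forecaster reasoned that the high pi energy of the alkyne should make the step run downhill; it thought that the weak sulfur-oxygen linkage and the substituted C2 should temper the gain.

For the numbers, unless something else is named, an energy here is an electronic energy at ωB97M-V/def2-TZVP on geometries from B3LYP-D3(BJ)/def2-SVP in the gas phase, and a barrier is counted from the separated molecules. The saddle point stands at a barrier of 19.5 kcal/mol in electronic energy above the separated molecules at ωB97M-V/def2-TZVP//B3LYP-D3(BJ)/def2-SVP in the gas phase. The blind forecast of 17.0 kcal/mol for the barrier in electronic energy above the separated molecules at ωB97M-V/def2-TZVP//B3LYP-D3(BJ)/def2-SVP in the gas phase lies 2.5 kcal/mol under the calculated value.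

Zero-point energy gives a barrier of 20.3 kcal/mol in electronic energy with zero-point energy above the separated molecules at ωB97M-V/def2-TZVP//B3LYP-D3(BJ)/def2-SVP in the gas phase. Enthalpy comes in with a barrier of 19.8 kcal/mol in enthalpy above the separated molecules at ωB97M-V/def2-TZVP//B3LYP-D3(BJ)/def2-SVP in the gas phase. Free energy brings a barrier of 33.1 kcal/mol in free energy (harmonic, 1 atm) above the separated molecules at ωB97M-V/def2-TZVP//B3LYP-D3(BJ)/def2-SVP in the gas phase. The treatment of low modes after Grimme places the entropy of each vibration between that of a harmonic oscillator and that of a free rotor, the closer to the rotor the softer the vibration, and it leaves zero-point energy and enthalpy harmonic. This treatment gives a barrier of 34.2 kcal/mol in free energy (low modes after Grimme, 1 atm) above the separated molecules at ωB97M-V/def2-TZVP//B3LYP-D3(BJ)/def2-SVP in the gas phase. A change of standard state gives a barrier of 31.2 kcal/mol in free energy (harmonic, 1 M) above the separated molecules at ωB97M-V/def2-TZVP//B3LYP-D3(BJ)/def2-SVP in the gas phase. The same change with the Grimme treatment gives a barrier of 32.3 kcal/mol in free energy (low modes after Grimme, 1 M) above the separated molecules at ωB97M-V/def2-TZVP//B3LYP-D3(BJ)/def2-SVP in the gas phase.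

Turning to the level of theory, with the saddle point and the minima on both sides kept as optimised at B3LYP-D3(BJ)/def2-SVP, the barrier in electronic energy above the separated molecules in the gas phase comes to 10.7 kcal/mol at B3LYP-D3(BJ)/def2-SVP, 14.8 kcal/mol at M06-2X/6-311+G(d,p), 9.9 kcal/mol at PBE0-D3(BJ)/def2-SVP and 19.5 kcal/mol at ωB97M-V/def2-TZVP. Counted against the geometry's own level, in electronic energy in the gas phase, the change from B3LYP-D3(BJ)/def2-SVP to M06-2X/6-311+G(d,p)//B3LYP-D3(BJ)/def2-SVP raises the barrier, counted from the separated molecules, by 4.1 kcal/mol. In the same comparison, in electronic energy in the gas phase, the change from B3LYP-D3(BJ)/def2-SVP to PBE0-D3(BJ)/def2-SVP//B3LYP-D3(BJ)/def2-SVP moves the barrier, counted from the separated molecules, by 0.8 kcal/mol, which counts as about the same.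

Solvent models come last, and going from the gas phase to a conductor-like polarizable continuum model of acetonitrile at B3LYP-D3(BJ)/def2-SVP, in electronic energy, raises the barrier, counted from the separated molecules, by 1.7 kcal/mol. Beside it, going from the gas phase to the SMD (solvation model based on density) continuum model of acetonitrile at B3LYP-D3(BJ)/def2-SVP, in electronic energy, moves the barrier, counted from the separated molecules, by 0.8 kcal/mol, which counts as about the same. Of the remaining two, going from the gas phase to a conductor-like polarizable continuum model of toluene at B3LYP-D3(BJ)/def2-SVP, in electronic energy, moves the barrier, counted from the separated molecules, by 1.0 kcal/mol, which counts as about the same, and going from the gas phase to the SMD (solvation model based on density) continuum model of toluene at B3LYP-D3(BJ)/def2-SVP, in electronic energy, moves the barrier, counted from the separated molecules, by 0.8 kcal/mol, which counts as about the same.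

The step leads on to its product. The path has a reaction energy of -48.7 kcal/mol in electronic energy between the minima at the two ends of the path at ωB97M-V/def2-TZVP//B3LYP-D3(BJ)/def2-SVP in the gas phase. The geometry's own level gives a reaction energy of -55.4 kcal/mol in electronic energy between the minima at the two ends of the path at B3LYP-D3(BJ)/def2-SVP in the gas phase. The two sides show a reaction energy of -52.1 kcal/mol in electronic energy between the separate, relaxed molecules of the two sides at ωB97M-V/def2-TZVP//B3LYP-D3(BJ)/def2-SVP in the gas phase. The blind forecast of -40.0 kcal/mol for the reaction energy in electronic energy between the separate, relaxed molecules of the two sides at ωB97M-V/def2-TZVP//B3LYP-D3(BJ)/def2-SVP in the gas phase lies 12.1 kcal/mol over the calculated value.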